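On the drawn step, `COc1ccc(-c2cc[c:9]([N:1]=[N+:8]=[N-:2])[n:3]c2)cc1>>COc1ccc(-c2cc[c:9]3[n:1][n:8][n:2][n:3]3c2)cc1`, one bond has to be made, N3-N2, and none has to be cut outright. The other two bonds in play are C9-N1 and N8-N2: each of these atom pairs stays linked from left to right, and the bonding between them is what gets rearranged. The starting material is `COc1ccc(-c2ccc(N=[N+]=[N-])nc2)cc1` and the product is `COc1ccc(-c2ccc3nnnn3c2)cc1`. As drawn, from left to right, this step is an azide-tetrazole ring closure.

Read the left side the way you would read a structure on a bottle. There is a pyridine ring with two substituents. One is the azide group, three nitrogens in a row, N1, N8 and N2, attached to the ring through N1 at C9. N8, in the middle, carries the formal plus charge, and N2, at the free end, carries the formal minus charge. C9 is the ring carbon bonded to the ring nitrogen N3, so the azide group sits directly beside that nitrogen. N3 has just its two ring neighbours: C9 on one side and a ring carbon bearing hydrogen on the other. The remaining ring neighbour of C9 is also a carbon bearing hydrogen.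

The second substituent is a phenyl ring with a methoxy group at its opposite end. It stands on the pyridine carbon two bonds away from N3, so it is attached neither to a reacting atom nor to a direct neighbour of one.

On the right side, the free end of the azide group is tied to the ring nitrogen: N2 is now bonded to N3, and the chain from C9 through N1, N8 and N2 has closed back onto the pyridine at N3. The product has a five-membered ring of four nitrogens and one carbon, fused to the six-membered ring. C9 and N3 are the two atoms shared by these rings. The separate formal charges of the azide group are gone from the drawing. The methoxyphenyl group stays on the same carbon, untouched. No atom enters or leaves, so the two sides are isomers.

How far a bond has come means the share that it has made of its change in Wiberg bond order between the path's two ends; energies are electronic, at B3LYP-D3(BJ)/def2-SVP, in the gas phase, counted from the minimum at the reactant end of the path. The step has a barrier of 20.5 kcal/mol and a reaction energy of +1.2 kcal/mol. The saddle point in numbers: N3-N2 1.98 Å (bond order 0.45). There the forming bond has come 37% of its way; in its class, 382 steps computed alike, the median is 36% and eight of ten lie between 23% and 39%: this step lies inside that span. These steps split at their median reaction energy, +0.9 kcal/mol: the half with the lower reaction energies has its saddle points at a median of 25%, the other half at 38%: in this class the bonds have come less far at the saddle points of the steps with the lower reaction energies; this step is of the half with the higher reaction energies. Its class beside two others computed alike, in the order of their median reaction energies; each gives that median and the median of how far the bonds have come at the saddle points: an intramolecular Diels-Alder reaction, 166 steps: -36.3 kcal/mol, 35%; a retro-Diels-Alder loss of an alkene from a bicyclooctadiene to an arene, 43 steps: -10.3 kcal/mol, 50%; this step's class, 382 steps: +0.9 kcal/mol, 36%. A next step of this step's class has 13 points to allow for around the class's median: eight of ten or more of its steps keep within that; less far the lower that next step's reaction energy. B3LYP-D3(BJ)/def2-SVP puts this step's reaction energy too high: on the same geometries ωB97M-V/def2-TZVP gives -4.7 kcal/mol. In electronic energy the step is therefore downhill, not uphill. At ωB97M-V/def2-TZVP the median reaction energy for this step's class would be about -5 kcal/mol in place of +0.9 kcal/mol, so over half of the steps counted for it are downhill, not uphill.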